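Two bonds break in the step drawn as `CCO[C:5]1=[C:1](C)[N:6](c2ccccc2)[C:3](=[O:8])[C:9]1=[O:4]>>CCO[C:5](/[C:1](C)=[N:6]/c1ccccc1)=[C:9]=[O:4].[C-:3]#[O+:8]`: N6-C3 and C3-C9. As drawn, no bond forms between atoms that were unbonded. As drawn, from left to right, this step is a loss of carbon monoxide from a pyrrole-2,3-dione to an imidoylketene. The reactant `CCO[C:5]1=[C:1](C)[N:6](c2ccccc2)[C:3](=[O:8])[C:9]1=[O:4]` carries a five-membered ring with a phenyl group on nitrogen, a methyl group and an ethoxy group on the two carbons of the ring double bond, and two adjacent carbonyl groups. Both breaking bonds meet at C3, which keeps only O8 and leaves as `[C-]#[O+]`, with C3-O8 rising to a triple bond. The open chain `CCO[C:5](=[C:9]=[O:4])/[C:1](C)=[N:6]/c1ccccc1` has to reorganise what remains. N6-C1 rises to a double bond, which gives the imine end of the chain. C5-C1 drops to a single bond. C9-C5 rises to a double bond, and C9 keeps O4 as the ketene carbonyl.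

How high does the saddle point between these structures stand? How many numbers can carry the name of the barrier for this one saddle point, and where does each kind of energy place it? What follows is electronic energy at ωB97M-V/def2-TZVP on geometries from B3LYP-D3(BJ)/def2-SVP in the gas phase wherever nothing else is named, with each barrier counted from the minimum at the reactant end of the path. The bare electronic energy is the starting point, and here the calculation finds a barrier of 45.0 kcal/mol in electronic energy above the minimum at the reactant end of the path at ωB97M-V/def2-TZVP//B3LYP-D3(BJ)/def2-SVP in the gas phase. Zero-point energy is the vibrational energy that a molecule keeps even in its lowest quantum state. With this term included, the saddle point stands at a barrier of 41.5 kcal/mol in electronic energy with zero-point energy above the minimum at the reactant end of the path at ωB97M-V/def2-TZVP//B3LYP-D3(BJ)/def2-SVP in the gas phase. Going from electronic energy to electronic energy with zero-point energy at B3LYP-D3(BJ)/def2-SVP in the gas phase lowers the barrier, counted from the minimum at the reactant end of the path, by 3.5 kcal/mol. Enthalpy is the next kind of energy, and the path shows a barrier of 42.3 kcal/mol in enthalpy above the minimum at the reactant end of the path at ωB97M-V/def2-TZVP//B3LYP-D3(BJ)/def2-SVP in the gas phase. Free energy comes next, where the harmonic form yields a barrier of 39.7 kcal/mol in free energy (harmonic, 1 atm) above the minimum at the reactant end of the path at ωB97M-V/def2-TZVP//B3LYP-D3(BJ)/def2-SVP in the gas phase. How do the low modes enter? Their treatment after Grimme yields a barrier of 40.3 kcal/mol in free energy (low modes after Grimme, 1 atm) above the minimum at the reactant end of the path at ωB97M-V/def2-TZVP//B3LYP-D3(BJ)/def2-SVP in the gas phase. What does the standard state do? The harmonic form at the new standard state yields a barrier of 39.7 kcal/mol in free energy (harmonic, 1 M) above the minimum at the reactant end of the path at ωB97M-V/def2-TZVP//B3LYP-D3(BJ)/def2-SVP in the gas phase. For the low modes after Grimme, the same change of standard state brings a barrier of 40.3 kcal/mol in free energy (low modes after Grimme, 1 M) above the minimum at the reactant end of the path at ωB97M-V/def2-TZVP//B3LYP-D3(BJ)/def2-SVP in the gas phase.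

Where does the step lead? The step has a reaction energy of 32.4 kcal/mol in electronic energy between the minima at the two ends of the path at ωB97M-V/def2-TZVP//B3LYP-D3(BJ)/def2-SVP in the gas phase. The path shows a reaction energy of 41.1 kcal/mol in electronic energy between the minima at the two ends of the path at B3LYP-D3(BJ)/def2-SVP in the gas phase.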